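Question: how high is the barrier of the step below, and how far does the quoted number depend on the level of theory?

In `C[N:9]([CH2:4][CH:7]=[CH2:2])[C:8](c1ccc(O)cc1)=[CH2:1]>>C/[N:9]=[C:8](\c1ccc(O)cc1)[CH2:1][CH2:2][CH:7]=[CH2:4]`, N9 carries a methyl group, the allyl chain through C4, and C8. C8 in turn bears a hydroxyphenyl ring and the methylene end C1, while C2 is the far end of the allyl chain. As drawn, C1-C2 forms and N9-C4 breaks. C8-N9 and C4-C7 each rise to a double bond, and C1-C8 and C7-C2 each drop to a single bond. The step drawn here, read from left to right, is a Claisen-type [3,3]-sigmatropic rearrangement of an allyl vinyl or allyl aryl ether, sulfide or amine. At the saddle point the reacting atoms form a ring of six atoms, in a chair.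

The forecaster reasoned that the nitrogen lone pair would make C1 nucleophilic. It thought that the weak N9-C4 bond would loosen easily. The hydroxyphenyl group on C8 was expected to stabilise the partial positive character there and at N9. From these arguments the barrier should lie below that of an ordinary hydrocarbon sigmatropic shift. The forecaster also expected energy to be released overall. It reasoned that trading the enamine for a conjugated aryl imine would release energy. It further reasoned that exchanging a carbon-nitrogen single bond for a carbon-carbon single bond would add to this.

What follows is electronic energy at ωB97M-V/def2-TZVP on geometries from B3LYP-D3(BJ)/def2-SVP in the gas phase wherever nothing else is named, with each barrier counted from the reactant at its lowest located minimum. The calculation places the saddle point at a 41.4 kcal/mol barrier in electronic energy above the reactant at its lowest located minimum at ωB97M-V/def2-TZVP//B3LYP-D3(BJ)/def2-SVP in the gas phase. On the barrier, the blind forecast of 27.0 kcal/mol for the barrier in electronic energy above the reactant at its lowest located minimum at ωB97M-V/def2-TZVP//B3LYP-D3(BJ)/def2-SVP in the gas phase came out 14.4 kcal/mol too low.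

The next question is what other levels give on the same structures. Keeping the structures of the saddle point and of the minima on both sides as B3LYP-D3(BJ)/def2-SVP gave them, the barrier in electronic energy above the reactant at its lowest located minimum in the gas phase is 37.2 kcal/mol at B3LYP-D3(BJ)/def2-SVP, 38.6 kcal/mol at PBE0-D3(BJ)/def2-SVP, 41.7 kcal/mol at ωB97X-D/def2-TZVP and 41.4 kcal/mol at ωB97M-V/def2-TZVP. Two shifts relate these values to the level that supplied the geometries. In electronic energy in the gas phase, the change from B3LYP-D3(BJ)/def2-SVP to PBE0-D3(BJ)/def2-SVP//B3LYP-D3(BJ)/def2-SVP raises the barrier, counted from the reactant at its lowest located minimum, by 1.4 kcal/mol. The second shift has the same starting point. In electronic energy in the gas phase, the change from B3LYP-D3(BJ)/def2-SVP to ωB97X-D/def2-TZVP//B3LYP-D3(BJ)/def2-SVP raises the barrier, counted from the reactant at its lowest located minimum, by 4.5 kcal/mol.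

What remains is where the step leads. The step has a -9.6 kcal/mol reaction energy in electronic energy between the minima at the two ends of the path at ωB97M-V/def2-TZVP//B3LYP-D3(BJ)/def2-SVP in the gas phase. It also has a -7.7 kcal/mol reaction energy in electronic energy between the minima at the two ends of the path at B3LYP-D3(BJ)/def2-SVP in the gas phase. It further has a -7.1 kcal/mol reaction energy in electronic energy between the separate, relaxed molecules of the two sides at ωB97M-V/def2-TZVP//B3LYP-D3(BJ)/def2-SVP in the gas phase. The blind forecast of -17.0 kcal/mol for the reaction energy in electronic energy between the separate, relaxed molecules of the two sides at ωB97M-V/def2-TZVP//B3LYP-D3(BJ)/def2-SVP in the gas phase came out 9.9 kcal/mol too low.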